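The bonds that have to be made and broken are read from the reaction as drawn: `CN(C)C(=O)[C:8](=[CH2:2])[CH2:5][O:1][S@@:9](C)=O>>CN(C)C(=O)[C:8]([CH2:2][S@:9](C)(=O)=[O:1])=[CH2:5]`. As drawn, from left to right, this step is a [2,3] rearrangement of an allyl sulfinate to an allyl sulfone. On the reactant side stands the allyl sulfinate. Its alkene joins C8 to the methylene end C2, and C8 carries two further substituents: the carbonyl carbon of a dimethylamide group and the methylene carbon C5. O1 links C5 to S9, a stereocentre that bears a methyl group and one oxo oxygen beside O1. On the product side stands the allyl sulfone, in which S9 is bonded to the methyl group, to C2 and to two oxo oxygens, one of them O1. The new bond is C2-S9, and C5-O1 is lost. C2-C8 drops to a single bond, C8-C5 rises to a double bond, and O1-S9 rises to a double bond. In the product, C2 is a methylene carbon between C8 and S9, and C5 is the methylene end of the alkene. The sulfur atom of the sulfone is attached to two carbons, whereas that of the sulfinate is attached to one carbon and to the ester oxygen O1. Only the level of the energy changes: the geometries are those of B3LYP-D3(BJ)/def2-SVP; reaction energies are differences between the reactant and the product, each at its lowest located minimum; the energies are electronic, in the gas phase. At B3LYP-D3(BJ)/def2-SVP this step's reaction energy is -0.5 kcal/mol; at ωB97M-V/def2-TZVP it is -15.2 kcal/mol; that is a shift of -14.7 kcal/mol. Over 97 counted steps of this class, shifts run from -15.5 kcal/mol to -13.5 kcal/mol in eight cases of ten, with a median of -14.6 kcal/mol; among those counted, this step lies inside that span. As to a further step of the class, take 14.6 kcal/mol off its reaction energy at B3LYP-D3(BJ)/def2-SVP to estimate the one at ωB97M-V/def2-TZVP, allowing 1.1 kcal/mol (how far the span above reaches from its median); such a margin covers the move from one level to the other and says nothing of the error left at the second. For this step the rule yields -0.5 kcal/mol less 14.6 kcal/mol, that is -15.1 kcal/mol; at ωB97M-V/def2-TZVP the calculation gives -15.2 kcal/mol; the difference, 0.1 kcal/mol, is inside the margin.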